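Look at what the drawing puts on and beside the reacting atoms in `FC(F)(F)O[C@@H:5]1[CH:4]=[CH:9][CH2:1]1>>FC(F)(F)O/[CH:5]=[CH:4]/[CH:9]=[CH2:1]`. Where does the substituent sit? C5 carries one hydrogen and the oxygen of a trifluoromethoxy group, and that oxygen joins C5 to a carbon bearing three fluorines. And the other labelled atoms? C4 and C9 each carry one hydrogen and share the double bond of the reactant. C1 is a methylene carbon with two hydrogens and no substituent. You can also read off that C5 is the one stereocentre of the reactant as drawn. Now walk round the ring: C5 is bonded to C4, C4 to C9, C9 to C1, and C1 back to C5, a ring of four carbons. So the trifluoromethoxy group stands on a ring carbon next to the double bond, and C1 is the ring carbon on the other side of C5.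

As drawn, from left to right, this step is an electrocyclic ring opening of a cyclobutene.

What happens to the bonds, then? Start with the ring bond between the substituted carbon and the methylene carbon: C5-C1 breaks. What becomes of the other ring bonds? C5-C4 rises to a double bond. C9-C1 rises to a double bond. C4-C9 drops to a single bond. Count them up as drawn: one bond breaks and none forms between atoms that were apart, and the other three changes are changes of order between atoms already bonded.

What do you have at the end? The ring is gone, and the same four carbons stand in an open chain, in the order C5, C4, C9, C1, with two carbon-carbon double bonds. The oxygen stays on C5, so the trifluoromethoxy group now sits on a double-bond carbon at one end of the chain, and C1 is a methylene end at the other. The product is drawn trans about C5-C4: the oxygen on C5 and C9 on C4 stand on opposite sides of that double bond. Every hydrogen stays on its carbon, and the three fluorines stay where they were. Where on the path between these two structures does the saddle point lie?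

Energies are electronic, at B3LYP-D3(BJ)/def2-SVP in the gas phase, counted from the minimum at the reactant end of the path; how far a bond has come means the share made of its change in Wiberg bond order between the path's two ends. 28.0 kcal/mol is the barrier, -8.0 kcal/mol the reaction energy. At the saddle point C5-C1 measures 2.13 Å (bond order 0.57). 46%: so far the breaking bond has come at the saddle point; over 210 steps of the class, computed alike, the median is 45%, and the middle eight tenths run from 41% to 49%: this step lies inside that span. These steps split at their median reaction energy, -9.5 kcal/mol: the more downhill half has its saddle points at a median of 46%, the other half at 43%: 3 points apart, the more downhill half the further along, but step by step no tie bears it out (a correlation of +0.08 between reaction energy and progress): in this class the two halves do not part clearly; this step is of the less downhill half. Three classes, computed alike and ordered by their median reaction energies, each with that median and, behind it, the median of how far the bonds have come at its saddle points: an epoxidation of an alkene by a peracid (the Prilezhaev reaction), 120 steps: -52.6 kcal/mol, 28%; a 1,3-dipolar cycloaddition of an azimine to an alkene, 45 steps: -26.9 kcal/mol, 39%; this step's class, 210 steps: -9.5 kcal/mol, 45%. A next step of this step's class has 4 points to allow for around the class's median: eight of ten or more of its steps keep within that.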